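`CC[S@:3](=O)C1OCCO1.C[C:1](=[O:5])[O:9][OH:6]`

Sulfur S3 in `CC[S@:3](=O)C1OCCO1` carries an ethyl group, one doubly bonded oxygen and a carbon of a five-membered ring, the ring carbon that stands between the two ring oxygens. In `C[C:1](=[O:5])[O:9][OH:6]`, C1 carries a methyl group, a double bond to O5 and a single bond to O9. O9 is bonded to O6, the oxygen that carries H6. The whole reaction as drawn is `CC[S@:3](=O)C1OCCO1.C[C:1](=[O:5])[O:9][OH:6]>>CC[S@:3](=O)(C1OCCO1)=[O:6].C[C:1]([OH:5])=[O:9]`. The step drawn here, read from left to right, is an oxidation of a sulfoxide to a sulfone by a peracid. The barrier is computed for the neutral sulfoxide and the neutral peracid in the gas phase, so it gives no rate, and this step alone does not show how a sulfoxide compares with its sulfide. S3-O6 forms and O6-O9 breaks, which hands O6 from the peracid to sulfur. O6-H6 breaks and H6-O5 forms, which takes the hydrogen from O6 to the carbonyl oxygen O5. At C1, C1-O5 drops to a single bond and O9-C1 rises to a double bond. In `CC[S:3](=O)(=[O:6])C1OCCO1`, S3 now bears two doubly bonded oxygens, and `CC(=O)O` is the carboxylic acid. Geometries from B3LYP-D3(BJ)/def2-SVP; on them electronic energies in the gas phase, barriers from the separated molecules. 20.1 kcal/mol at M06-2X/def2-TZVP, 16.7 kcal/mol at ωB97M-V/def2-TZVP: this step's barrier moves by -3.4 kcal/mol between the two. Its class, 44 steps computed alike, has a median of -3.4 kcal/mol for that change, with eight of ten from -3.8 kcal/mol to -3.1 kcal/mol: this step lies inside that span. Add the class's median to a barrier at M06-2X/def2-TZVP: in eight of ten or more of these steps the sum lay within 0.4 kcal/mol of the barrier at ωB97M-V/def2-TZVP; on a next step of the class allow for as much. Taken as it is, this step's barrier at M06-2X/def2-TZVP misses the one at ωB97M-V/def2-TZVP by 3.4 kcal/mol; the class's median added gives a sum of 16.7 kcal/mol, 0.0 kcal/mol away: within the allowance. The 44 steps counted include this step.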